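In `CC(=O)[N-:1][N+:8](C)=[CH2:2].N#C[CH:7]=[CH2:6]>>CC(=O)[N:1]1[N:8](C)[CH2:2][C@@H:7](C#N)[CH2:6]1` two bonds have to be made, C2-C7 and N1-C6, while C2-N8 and C7-C6 each drop to a single bond. As drawn, from left to right, this step is a 1,3-dipolar cycloaddition of an azomethine imine to an alkene.

Does any bond break outright? None does. Every atom keeps the neighbours it has on the left, and the nitrogens N1 and N8 stay bonded to each other throughout.

Now take the two molecules in turn. What is the azomethine imine made of? Its reacting unit is a chain of three atoms, N1, N8 and C2. N1 carries a formal negative charge and N8 a formal positive charge. C2 is a methylene end, doubly bonded to N8, with two hydrogens and no other group on it.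

What sits on the nitrogens? N1 bears an acetyl group, so a carbonyl carbon stands right next to that reacting atom. N8 bears a methyl group.

And the alkene? It is acrylonitrile, with two reacting carbons. C6 is a bare methylene end. C7 carries one hydrogen and the cyano group, so the nitrile carbon stands right next to C7.

You can now see which ends meet. The methylene end C2 goes to the cyano-bearing carbon C7, and the acetyl-bearing nitrogen N1 goes to the methylene end C6.

What do you get on the right? Walk round the ring of the product: N1, N8, C2, C7, C6, and back to N1. That makes a five-membered ring with two neighbouring nitrogens and three carbons. The formal charges are gone, and the product is drawn neutral. The acetyl group stays on N1, the methyl group stays on N8, and the cyano group stays on C7. C7 now stands between the two ring methylene groups, C2 and C6, and it is drawn as a stereocentre. The transition state of this step has the endo shape.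

A bond's progress is the share made of its change in Wiberg bond order from end to end of the path; the energies, electronic, in the gas phase, at B3LYP-D3(BJ)/def2-SVP, count from the complex of the two partners. 4.8 kcal/mol up to the saddle point, -36.4 kcal/mol from end to end of the path. At the saddle point C2-C7 measures 2.39 Å (bond order 0.26) and N1-C6 measures 2.09 Å (bond order 0.38). There the two forming bonds have come 31% of their way on the mean; in its class, 120 steps computed alike, the median is 31% and eight of ten lie between 27% and 34%: this step lies inside that span. These steps split at their median reaction energy, -37.5 kcal/mol: the more downhill half has its saddle points at a median of 31%, the other half at 32%: in this class the two halves do not part clearly; this step is of the less downhill half. Three classes computed alike, in the order of their median reaction energies, each with that median and with the median of how far the bonds have come at its saddle points: this step's class, 120 steps: -37.5 kcal/mol, 31%; a Claisen-type [3,3]-sigmatropic rearrangement of an allyl vinyl or allyl aryl ether, sulfide or amine, 2,117 steps: -16.3 kcal/mol, 44%; an ester pyrolysis (syn elimination of an acid from a carboxylic or carbonic ester), 54 steps: +9.6 kcal/mol, 53%.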